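Look at the reactant `C[C@H]1[CH2:8][N:1]1[CH3:3]` before anything else. You see a three-membered ring made of N1, C8 and a third carbon that carries a methyl group. N1 carries a methyl group of its own, whose carbon is C3. H3 sits on C3, and H8 sits on the ring carbon C8. Both carbons are bonded to the same nitrogen.

What has to happen? C3-H3 breaks, C8-H8 breaks, and H8-H3 forms, so `[H][H]` leaves. What remains is `[CH2-:3][N+:1]1=[CH:8][C@@H]1C`, drawn with a positive N1 doubly bonded to C8 inside the ring and a negative C3 outside it.

What would you say with only the drawings in front of you? A forecaster tried exactly that. The forecaster judged the charged ring fragment to be an uncomfortable product lying high above the reactant. From this it reasoned that the transition state should look like the products and come late. The forecaster thought that C8-H8 would stretch ahead of the making of H8-H3, since loosening it should begin to build the double bond to N1. It reasoned that the two hydrogens would join in earnest only once both were largely free. The forecaster pictured no stable structure between the two ends, so it expected a single transition state and one continuous stage. The barrier should be very high, the forecaster argued, because two bonds to hydrogen would be given up for one new bond and a charge-separated ring.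

Now walk the path from the reactant end. Two conventions come before the numbers. On the energies, what follows is electronic energy at B3LYP-D3(BJ)/def2-SVP in the gas phase wherever nothing else is named, with each barrier counted from the minimum at the reactant end of the path. And by bond order is meant the Wiberg bond order in the IAO basis.

Where do the two hydrogens stand near the start of the stretch? In the calculation, at 5% of the stretch of the path in which the bonds change the electronic energy at B3LYP-D3(BJ)/def2-SVP in the gas phase is 36.8 kcal/mol above the minimum at the reactant end of the path, with H8-H3 at 1.55 Å (bond order 0.06), C3-H3 at 1.37 Å (0.86), C8-H8 at 1.20 Å (0.88).

Keep your eye on the distance between H3 and H8 and on the two carbons they are leaving. How high is the top? The path passes over a barrier of 80.8 kcal/mol in electronic energy above the minimum at the reactant end of the path at B3LYP-D3(BJ)/def2-SVP in the gas phase. On the same geometries the second method yields a barrier of 89.1 kcal/mol in electronic energy above the minimum at the reactant end of the path at ωB97M-V/def2-TZVP//B3LYP-D3(BJ)/def2-SVP in the gas phase. Set against the number named in advance, the blind forecast of 118.0 kcal/mol for the barrier in electronic energy above the minimum at the reactant end of the path at B3LYP-D3(BJ)/def2-SVP in the gas phase lies 37.2 kcal/mol over the calculated value.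

Where along the stretch is that top? The transition state lies at 48% of the stretch of the path in which the bonds change. As to its character, the blind forecast that the transition state would be late holds: judged by how far the bond changes have come, the transition state is late.

Next, the sequence of the bond changes. The forecast that C8-H8 would change before H8-H3 along the path does not hold: along the path C8-H8 and H8-H3 change together.

How many stages does the path have? The forecast that the path would run in one stage holds: the path has a single stage.

Finally, move past the top and look at the departing pair once again, and at what still ties it to C3 and C8. Here at 74% of the stretch of the path in which the bonds change the electronic energy at B3LYP-D3(BJ)/def2-SVP in the gas phase is 77.4 kcal/mol above the minimum at the reactant end of the path, with H8-H3 at 0.80 Å (bond order 0.86), C3-H3 at 2.17 Å (0.10), C8-H8 at 1.98 Å (0.12).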